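`CC(=O)N(C)[C:4](=[CH:11]/[CH:9]=[CH2:10])/[CH:5]=[CH:8]\[CH3:6]`

The bond to be made is H6-C10 and the bond to be broken is H6-C6, in the reaction as drawn: `CC(=O)N(C)[C:4](=[CH:11]/[CH:9]=[CH2:10])/[CH:5]=[CH:8]\[CH3:6]>>CC(=O)N(C)[C:4](/[CH:11]=[CH:9]\[CH3:10])=[CH:5]/[CH:8]=[CH2:6]`. The step drawn here, read from left to right, is a [1,7]-sigmatropic hydrogen shift. The reactant is an open chain of seven carbons, running C10, C9, C11, C4, C5, C8, C6, and neither side of the reaction contains a ring. Three double bonds stand in this chain as drawn, C9-C10, C4-C11 and C5-C8, and single bonds separate them. C6 ends the chain as a methyl group, and H6 is one of its three hydrogens. C10 ends the chain at the opposite side as a terminal methylene group. C5, C8, C9 and C11 each bear one hydrogen. C4, the middle atom of the chain, bears the one substituent: a nitrogen that also carries a methyl group and an acetyl group. No bond of that nitrogen or of its two groups changes. H6 passes from C6 to C10: H6-C6 breaks and H6-C10 forms. In the same step, C6-C8 rises to a double bond, C5-C4 rises to a double bond and C11-C9 rises to a double bond, whereas C8-C5 drops to a single bond, C4-C11 drops to a single bond and C9-C10 drops to a single bond. New in the product are a methyl group at C10, which now bears the former H6, and a terminal methylene group at C6. With its labels removed, the product has the same structure as the reactant. In this class one molecule passes through the saddle point; level, geometries and harmonic frequencies: B3LYP-D3(BJ)/def2-SVP, gas phase; both barriers count from the reactant at its lowest located minimum. Zero-point energy is what a molecule's vibrations keep at absolute zero; a barrier takes in its change from starting point to saddle point. The barrier goes from 20.5 kcal/mol in electronic energy to 18.2 kcal/mol with zero-point energy: by -2.3 kcal/mol. Four in five of 333 counted reactions of the class show a correction from -3.0 kcal/mol to -2.2 kcal/mol, median -2.6 kcal/mol. For a further reaction of the class: its electronic barrier less 2.6 kcal/mol, margin 0.4 kcal/mol: enough in at least four of five counted reactions. Here: 20.5 kcal/mol less 2.6 kcal/mol leaves 17.9 kcal/mol, against 18.2 kcal/mol computed: 0.3 kcal/mol apart, inside the margin.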